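Notes to self on one ring closure. The forecaster could see the structures, the bonds that change, the level and the medium. It could see no number of the calculation.

The step as drawn: `C1[N:3]([C@@H](C[C@@H]1SC1[C@@H]([C@@H]2[C@H](C(=O)N2C=1C(OC)=O)[C@H](O)C)C)C(Nc1cc(ccc1)C(=O)OC)=O)CCC[CH2:8][Br:5]>>[C@@H]1(C(=O)Nc2cccc(C(OC)=O)c2)C[C@H](SC2[C@@H]([C@H]3N(C(=O)[C@@H]3[C@@H](C)O)C=2C(=O)OC)C)C[N+:3]12[CH2:8]CCC2.[Br-:5]`. The step is a displacement of bromide by an amine of the same chain, which closes a ring.

The reactant is neutral and holds a five-membered ring with one nitrogen in it. That nitrogen is N3, and it carries a chain of four carbons. C8 is the terminal carbon of that chain, bonded to Br5. N3-C8 forms and C8-Br5 breaks. The product has two five-membered rings joined at one atom, and that atom bears a formal positive charge. Bromide is the second product.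

The forecaster reasoned that a neutral molecule giving a separated cation and anion would make the step hard. It thought that bromide would leave readily. The forecaster reasoned that the ring nitrogen would be a fairly good nucleophile. It also reasoned that a five-membered closure would lose little entropy. The forecaster expected the amide hydrogen to stabilise the departing bromide. It guessed that this internal help would count for the most among the easing factors. Those were its grounds for the barrier.

For the two lengths, the forecaster reasoned that charge separation would need substantial bond making at the transition state. It expected C8-Br5 to be stretched well past its normal length. It expected N3-C8 to stay clearly longer than a finished bond. The forecaster thought that the ring constraint would keep that distance from getting any shorter.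

Now the calculation. OrbMol v2 (a neural network potential) provided energies and geometries. Values are gas-phase free energy (low modes treated after Grimme, at 298 K and 1 atm), measured from the minimum at the start of the path, unless said otherwise.

For the height of the step, the computation returns a barrier of 27.5 kcal/mol. The blind guess of 22.0 kcal/mol for the barrier was 5.5 kcal/mol too low. Next comes a reaction energy of -6.8 kcal/mol between the path's two minima, with the products still together as an ion pair. The barrier rests on a single starting conformer.

On to the bonds. The Wiberg bond orders are those of GFN2-xTB. For the two changing bonds the optimised saddle point has N3-C8 with a bond order of 0.32 at the transition state and C8-Br5 with a bond order of 0.56.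

The ammonium centre of the product has N3-C8 of length 1.51 Å in the path's last minimum. Against that stands N3-C8 measuring 2.03 Å in the transition state. The guess of 2.08 Å for N3-C8 ended up 0.05 Å too long.

On the bromine side, the reactant has a C8-Br5 length of 1.95 Å at the reactant end of the path. Next comes C8-Br5 measuring 2.49 Å in the transition state. The forecast of 2.55 Å for C8-Br5 ended up 0.06 Å too long. The potential was fitted to ωB97M-V with def2-TZVPD.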